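Bonds at stake in `C[C@@:7](N)([O:5]N)[CH2:6][CH2:1]N>>C[C@:7](N)([CH2:1]N)[CH2:6][O:5]N`: C7-C1 and C6-O5 to make, C6-C1 and C7-O5 to break. This step is classed by the bonds that change in it: a carbon-carbon bond forms, a carbon-oxygen bond forms, a carbon-carbon bond breaks and a carbon-oxygen bond breaks; the other members are steps that start from one molecule, taken from two public data sets and computed anew, that share this pattern. Membership goes by the changing bonds and by which of them share an atom, not by what else the molecule bears; the largest member has 10 non-hydrogen atoms.

The reactant is a single open-chain molecule, neutral as drawn, and it carries three amino groups, one each on C7, O5 and C1. C7 is a quaternary carbon: besides its amino group it bears a methyl group, the oxygen O5 and the methylene carbon C6. O5 is the link between C7 and its own amino nitrogen, so this end of the molecule is a carbon-oxygen-nitrogen chain. C6 is a methylene carbon bonded to C7 and to C1, and C1 is a second methylene carbon, the end of the two-carbon arm, with its amino group on it. Read along the backbone, the four reacting atoms stand in a row, O5, C7, C6, C1, and the two bonds to break are the outer links of that row. Each new bond joins an inner atom to the opposite end of the row: C7-C1 forms across one side, C6-O5 forms across the other. At the saddle point the reacting atoms form a ring of four atoms, C7, C1, C6 and O5. In the product, an isomer of the reactant, C7 bears C1 as an aminomethyl group, and C6 is a methylene carbon that bears O5 with its amino group.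

The two barriers are taken from the minimum at the reactant end of the path; one level serves throughout, B3LYP-D3(BJ)/def2-SVP, for geometries and harmonic frequencies too; free energies are for an ideal gas at 1 atm, 298.15 K; in this class one molecule passes through the saddle point. The Gibbs free energy of activation is the electronic barrier plus the changes in zero-point energy and thermal enthalpy, plus the entropy term, which is minus the temperature times the change in entropy. -5.6 kcal/mol: that is the correction of this step, whose barrier is 87.2 kcal/mol in electronic energy and 81.6 kcal/mol in free energy. One molecule keeps its translation and nearly all its rotation: the entropy term alone comes to -1.8 kcal/mol. Among 92 steps of this class the correction runs from -6.5 kcal/mol to -2.4 kcal/mol in four cases of five, with -4.9 kcal/mol as its median; the step told here lies inside that range. An estimate for a further step of the class: its electronic barrier with 4.9 kcal/mol taken off, give or take 2.5 kcal/mol; at least four counted steps in five bear that out. The rule's answer for this step is 82.3 kcal/mol, the calculated barrier 81.6 kcal/mol; they part by 0.7 kcal/mol: inside the margin.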